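`CC(C)(C)[C+]([CH:3]=[CH2:2])[CH:6]=[CH2:5]>>CC(C)(C)C1=[CH:6][CH2:5][CH2:2][CH+:3]1`

`c1ccc([C+]([CH:3]=[CH2:2])[CH:6]=[CH2:5])cc1>>c1ccc(C2=[CH:6][CH2:5][CH2:2][CH+:3]2)cc1`

As drawn, from left to right, either reaction is a 4 pi electrocyclic ring closure of a pentadienyl cation.

Same in both reactions: the reactant is a carbocation with its formal positive charge on an unlabelled central carbon, and that carbon carries two vinyl arms. One arm is C3 double-bonded to the methylene end C2; the other is C6 double-bonded to the methylene end C5. The two methylene ends join: C2-C5 forms, the one new bond. C2-C3 drops to a single bond, and C6-C5 drops to a single bond. In the drawn products the central carbon has a double bond to C6, and the formal positive charge is on C3, which still carries its one hydrogen. The one thing changed is the third group on the central carbon: a tert-butyl group in the tert-butyl member, a phenyl ring in the phenyl member. Note for later on where it sits: its carbon is bonded to C3 and C6 and lies two bonds from C2 and from C5, and no bond forms or breaks at that carbon. Each product is a ring of five carbons with one double bond and a formal positive charge. The group stays on the ring carbon that belongs to the double bond and is bonded to the cationic carbon.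

A barrier means, for both members, the height above the reactant at its lowest located minimum; both kinds of energy rest on the geometries computed at B3LYP-D3(BJ)/def2-SVP, and the harmonic frequencies are computed there too; the level and the medium stay the same throughout: B3LYP-D3(BJ)/def2-SVP, in the gas phase; which barrier is the lower is said only for gaps over 1.0 kcal/mol; to get the zero-point-corrected energy, the harmonic vibrations' zero-point energy is added to the electronic energy.

In electronic energy the calculation gives 7.8 kcal/mol for the tert-butyl member and 13.9 kcal/mol for the phenyl member, a gap of 6.1 kcal/mol with the tert-butyl member as the lower.

The tert-butyl member's barrier stands at 7.3 kcal/mol and the phenyl member's at 13.2 kcal/mol in the zero-point-corrected energy, a gap of 5.9 kcal/mol with the tert-butyl member as the lower.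

The change from electronic energy to the zero-point-corrected energy moves the tert-butyl member's barrier by -0.5 kcal/mol and the phenyl member's by -0.7 kcal/mol: the gap (the phenyl member's barrier less the tert-butyl member's) goes from +6.1 kcal/mol to +5.9 kcal/mol and so moves by 0.2 kcal/mol.

Taking the counted pairs of the class together, 44 pairs of 31 reactions, 0.6 kcal/mol is the median size of a barrier's move and 0.1 kcal/mol that of a gap's; eight of ten gaps move by 0.3 kcal/mol or less; of the 39 pairs whose gap is called in electronic energy, the order in the zero-point-corrected energy is the same in 39, the reverse in none and too close to call in none; this pair is one of those counted.

When a further pair of the class is taken up, carry the gap over from electronic energy to the zero-point-corrected energy unchanged and allow 0.3 kcal/mol, which covers eight cases of ten; against a gap's 0.1 kcal/mol, a barrier's own median move is 0.6 kcal/mol: twice as much or more; these numbers are on the change of the kind of energy alone, not on how true the harmonic treatment is.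

For this pair the gap's move is 0.2 kcal/mol: within the 0.3 kcal/mol that covers eight cases of ten; the order of the two holds, with the tert-butyl member the lower in electronic energy as in the zero-point-corrected energy.

How often such an estimate holds was counted on some computed cases of the class; for further cases it may hold less often.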